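How close does a forecast made from the bare structures come to the calculation for this step?

Let us begin with what the forecaster had in front of it: the structures, the bonds that change, the level, the medium and the question. It saw no number of the calculation. So you and I start from the same drawing, `C1CC[S:1]CC1.C=CC[CH2:2][Cl:8]>>C=CC[CH2:2][S+:1]1CCCCC1.[Cl-:8]`.

The step drawn here, read from left to right, is a bimolecular alkylation of a sulfide by an alkyl halide to a sulfonium salt.

Partner A is `C1CC[S:1]CC1`, which bears S1, and partner B is `C=CC[CH2:2][Cl:8]`, which bears C2 and Cl8.

Read the drawing slowly. Partner A is a saturated ring of six atoms, five carbons and one sulfur. Partner B is a chain of four carbons, with a terminal double bond at one end and Cl8 on C2 at the other. Both partners are neutral as drawn. S1-C2 forms and C2-Cl8 breaks, which leaves a positive charge on S1, still in its ring, and a chloride ion.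

Now follow the forecaster. The forecaster pictured the sulfur attacking C2 from the side opposite the chlorine. It reasoned that charge separation should grow from the neutral partners toward an ion pair. It concluded that the transition state should come only after considerable bond reorganization. The forecaster expected both partial bonds to be stretched to a similar degree, with the transition state balanced between reactant and product. The forecaster guessed a length for S1-C2 and a length for C2-Cl8. The forecaster expected a barrier above the complex of the two partners that suits a neutral sulfur displacing chloride from an unactivated primary carbon in a polar aprotic medium.

With that on the table, let us go to the calculation, one question at a time. Is there a saddle point, and what motion does it carry? The calculation locates one with a single imaginary frequency of 384i cm-1, and along the path the bonds change in one stage. Looking at the motion itself, S1-C2 makes up 48% of the stretching of the two forming and breaking bonds in the imaginary mode, and C2-Cl8 makes up 52% of the stretching of the two forming and breaking bonds in the imaginary mode.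

How long are the two partial bonds there? Take the bond that breaks: the computed path has C2-Cl8 measuring 1.84 Å at the reactant end of the path, and the saddle point shows C2-Cl8 measuring 2.41 Å at the transition state. The forecast of 2.45 Å for C2-Cl8 was 0.04 Å too long, which counts as a hit.

Now the bond that forms, whose final value is S1-C2 measuring 1.84 Å at the product end of the path; the saddle point has S1-C2 measuring 2.55 Å at the transition state. The forecast of 2.35 Å for S1-C2 was 0.20 Å too short.

How far have the bonds come? For that we need a yardstick: bond orders are Wiberg bond orders in the IAO basis and charges are IAO charges, at B3LYP-D3(BJ)/ma-def2-SVP (with p functions on hydrogen). The saddle point has a bond order of 0.36 for S1-C2 at the transition state and a bond order of 0.42 for C2-Cl8. S1-C2 stands at 38% of its change in bond order, and C2-Cl8 stands at 56% of its change in bond order. On average the two forming and breaking bonds stand at 47% of their change in bond order, with a synchronicity of 0.80 at the transition state. The blind forecast that the transition state would be central holds: the transition state is central.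

Which pair of frontier orbitals lies closer? The separate partners offer the HOMO of partner A at -6.2 eV at B3LYP-D3(BJ)/ma-def2-SVP (with p functions on hydrogen) and the LUMO of partner B at -0.3 eV at B3LYP-D3(BJ)/ma-def2-SVP (with p functions on hydrogen). The gap from the HOMO of partner A to the LUMO of partner B at B3LYP-D3(BJ)/ma-def2-SVP (with p functions on hydrogen), 6.0 eV, is smaller than the gap from the HOMO of partner B to the LUMO of partner A at B3LYP-D3(BJ)/ma-def2-SVP (with p functions on hydrogen), 7.8 eV.

Energies come next, and they need a convention: unless something else is named, an energy here is an electronic energy with zero-point energy at B3LYP-D3(BJ)/def2-TZVP on geometries from B3LYP-D3(BJ)/ma-def2-SVP (with p functions on hydrogen) in a conductor-like polarizable continuum model of acetonitrile, and a barrier is counted from the complex of the two partners; the geometries were optimised in that medium too. Over the whole step, the calculation arrives at a reaction energy of -6.0 kcal/mol in electronic energy with zero-point energy between the minima at the two ends of the path at B3LYP-D3(BJ)/def2-TZVP//B3LYP-D3(BJ)/ma-def2-SVP (with p functions on hydrogen) in a conductor-like polarizable continuum model of acetonitrile.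

What does it cost to bring the partners into the shape they have at the saddle point? The electronic distortion energy of partner B at B3LYP-D3(BJ)/ma-def2-SVP (with p functions on hydrogen) in a conductor-like polarizable continuum model of acetonitrile, 24.9 kcal/mol, is larger than that of partner A, 0.3 kcal/mol. Their contact at that point comes to an electronic interaction energy of -12.3 kcal/mol between the two distorted partners at the transition state at B3LYP-D3(BJ)/ma-def2-SVP (with p functions on hydrogen) in a conductor-like polarizable continuum model of acetonitrile.

The last question is how high the climb is from the complex. Keeping the structures of the saddle point and of the minima on both sides as B3LYP-D3(BJ)/ma-def2-SVP (with p functions on hydrogen) gave them, the barrier in electronic energy with zero-point energy above the complex of the two partners in a conductor-like polarizable continuum model of acetonitrile is 15.7 kcal/mol at B3LYP-D3(BJ)/ma-def2-SVP (with p functions on hydrogen), 21.2 kcal/mol at PBE0-D3(BJ)/def2-TZVP, 23.9 kcal/mol at ωB97M-V/def2-TZVP, 24.1 kcal/mol at ωB97X-D/def2-TZVP and 17.6 kcal/mol at B3LYP-D3(BJ)/def2-TZVP. The blind forecast of 23.0 kcal/mol for the barrier in electronic energy with zero-point energy above the complex of the two partners at B3LYP-D3(BJ)/def2-TZVP//B3LYP-D3(BJ)/ma-def2-SVP (with p functions on hydrogen) in a conductor-like polarizable continuum model of acetonitrile was 5.4 kcal/mol too high.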